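Which groups sit on or next to the reacting atoms in `CC(=O)[N-:9][N+:3](C)=[CH2:2].C[C:1](C#N)=[CH2:6]>>CC(=O)[N:9]1[N:3](C)[CH2:2][C@@:1](C)(C#N)[CH2:6]1`?

One molecule is `CC(=O)[N-:9][N+:3](C)=[CH2:2]`. N9 carries the formal negative charge and an acetyl group, whose carbonyl carbon is bonded directly to N9. N3 carries the formal positive charge and a methyl group. It is joined to N9 by a single bond and to C2 by a double bond. C2 is a methylene end with two hydrogens.

The other molecule is `C[C:1](C#N)=[CH2:6]`, an alkene whose two ends differ. C1 bears a methyl group and a cyano group and has no hydrogen. C6 is a methylene end. The two carbons are joined by a double bond.

The step drawn here, read from left to right, is a 1,3-dipolar cycloaddition of an azomethine imine to an alkene.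

Which atoms of the two molecules become joined? The methylene end C2 meets C1, the carbon with the methyl and cyano groups, and C2-C1 forms. N9, the nitrogen with the acetyl group, meets the methylene end C6, and N9-C6 forms. Two bonds form in this step, and no bond breaks.

What becomes of the two double bonds? C2-N3 drops to a single bond, and C1-C6 drops to a single bond. The formal charges on N9 and N3 are absent from the drawn product.

What does the product look like? It is `CC(=O)N1C[C@](C)(C#N)CN1C`, a saturated ring of five atoms, two nitrogens side by side and three carbons.

How are the labelled atoms arranged in it? The labelled form is `CC(=O)[N:9]1[N:3](C)[CH2:2][C@@:1](C)(C#N)[CH2:6]1`. Going round from N9, one passes N3, C2, C1 and C6, and then returns to N9. C2 and C6 remain methylene groups, now each within the ring. C1 is now bonded to four different groups and is drawn with a defined configuration.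

Which groups come through unchanged? The acetyl group stays on N9, the methyl group stays on N3, and the methyl and cyano groups stay on C1. The bond between the two nitrogens is single on both sides of the arrow, and the triple bond of the cyano group stays as drawn.

What shape does the transition state take? In the calculation it has the exo shape.

How far a bond has come means the share that it has made of its change in Wiberg bond order between the path's two ends; energies are electronic, at B3LYP-D3(BJ)/def2-SVP, in the gas phase, counted from the complex of the two partners.

7.8 kcal/mol is the barrier, -34.8 kcal/mol the reaction energy.

The saddle point in numbers: C2-C1 2.37 Å (bond order 0.28) and N9-C6 2.08 Å (bond order 0.39).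

The 120 steps of its class, computed alike, have a median of 31% for how far the two forming bonds have come at the saddle point, and eight of ten lie between 27% and 34%; here it is 33% on the mean: this step lies at the upper edge of that span, within a point of its end.

Of these steps the half with a reaction energy of -37.5 kcal/mol or under has its saddle points at a median of 31%, the other half at 32%: within a point of each other: in this class the two halves do not part; this step is of the less downhill half.

Three classes, computed alike and ordered by their median reaction energies, each with that median and, behind it, the median of how far the bonds have come at its saddle points: this step's own class, 120 steps: -37.5 kcal/mol, 31%; 36 steps of the kind a transfer of two hydrogens from an amine borane to an imine: -19.1 kcal/mol, 38%; 44 steps of the kind a loss of carbon dioxide from a 1,3,4-oxathiazol-2-one to a nitrile sulfide: +8.6 kcal/mol, 62%.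

Within 4 points of the median of this step's class: there lie eight of ten or more of its steps, and so much a next step of the class has to allow for.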